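Notes for later. The forecaster had the drawn structures, the bonds that change, the level, the medium and the question. What it lacked was every number of the calculation. The drawn reaction is `C[BH-:9](C)[O+:8]=[CH:1]Cc1cccc(Cl)c1>>C[B:9](C)[O:8][CH2:1]Cc1cccc(Cl)c1`. As drawn, from left to right, this step is a hydride shift from boron to carbon in the Lewis adduct of a borane and a carbonyl compound.

Read the left side atom by atom. B9 carries two methyl groups and H9, and it has a formal negative charge. O8 is bonded to both B9 and C1 and has a formal positive charge. O8 is double bonded to C1, and C1 carries one hydrogen and a methylene group. That methylene group leads on to a benzene ring with a chlorine on it, meta to the chain. Now the right side. B9 is neutral and three-coordinate, with its two methyl groups and O8. O8 is neutral, with single bonds to B9 and C1. C1 now holds the former H9 and has become a methylene carbon, in a two-carbon chain running to the ring. The ring and the methyl groups look the same on both sides of the drawing. The change to follow, then: the H9-C1 bond forms and B9-H9 breaks. C1-O8 drops to a single bond in the same step. Both formal charges disappear.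

From these drawings the forecaster reasoned that the reactant would store charge separation. It reasoned that a weak boron-hydride donor would face a strongly electrophilic carbon. The product should gain a strong carbon-hydrogen bond and a boron-oxygen bond with donation from oxygen into the empty boron orbital. The driving force should be large. The forecaster argued that the hydrogen would have to swing from boron across to carbon, and that this would cost something. It expected the driving force and the pre-organized adduct to keep the barrier in check. The forecaster guessed a value for the barrier from that balance. The forecaster reasoned that a step so strongly downhill should have a transition state resembling the reactant. The boron-hydrogen bond should be stretched only modestly from its normal length, and the new hydrogen-carbon bond should still be long. It guessed a distance for each of these bonds and an early transition state.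

Energies now. What follows is free energy (harmonic, 1 atm) at ωB97M-V/def2-TZVP on geometries from B3LYP-D3(BJ)/def2-SVP in the gas phase wherever nothing else is named, with each barrier counted from the reactant at its lowest located minimum. For the two sides of the reaction, the calculation has a reaction energy in free energy (harmonic, 1 atm) between the separate, relaxed molecules of the two sides at ωB97M-V/def2-TZVP//B3LYP-D3(BJ)/def2-SVP in the gas phase that comes to -44.7 kcal/mol. Between them lies an optimised saddle point with a single imaginary frequency of 252i cm-1, and the path has a single stage. The climb to it comes out as a 10.1 kcal/mol barrier in free energy (harmonic, 1 atm) above the reactant at its lowest located minimum at ωB97M-V/def2-TZVP//B3LYP-D3(BJ)/def2-SVP in the gas phase. The blind forecast of 12.0 kcal/mol for the barrier in free energy (harmonic, 1 atm) above the reactant at its lowest located minimum at ωB97M-V/def2-TZVP//B3LYP-D3(BJ)/def2-SVP in the gas phase was 1.9 kcal/mol too high, which counts as a hit.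

How about the geometry? Take the bond that breaks: the computed path has B9-H9 measuring 1.23 Å at the reactant end of the path, and then B9-H9 measuring 1.25 Å at the transition state. The forecast of 1.35 Å for B9-H9 was 0.10 Å too long, which counts as a hit. On the carbon side, the computed path has H9-C1 measuring 1.10 Å at the product end of the path, and the saddle point itself sets the other figure, H9-C1 measuring 1.92 Å at the transition state. The forecast of 1.55 Å for H9-C1 was 0.37 Å too short.

Distances alone leave open how far each bond has come, and for that I want orders and charges. The bond orders are of Wiberg's kind, in the IAO basis and the charges are IAO charges, at B3LYP-D3(BJ)/def2-SVP. The computed structure shows H9-C1 with a bond order of 0.10 at the transition state and B9-H9 with a bond order of 0.80. Around O8 the picture has C1-O8 with a bond order of 1.54 and B9-O8 with a bond order of 0.38.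

Now the charges on the atoms that exchange H9. The calculation has B9 with a charge of 0.09 e at the reactant end of the path, H9 with a charge of -0.07 e and C1 with a charge of 0.29 e. Beside them stand B9 with a charge of 0.17 e at the transition state, H9 with a charge of -0.01 e and C1 with a charge of 0.31 e.

What moves in the saddle-point vibration? H9-C1 makes up 97% of the stretching of the two forming and breaking bonds in the imaginary mode, and B9-H9 makes up 3% of the stretching of the two forming and breaking bonds in the imaginary mode.

Progress along the two drawn changes comes next. H9-C1 has covered 10% of the way to its product bond order at the transition state, and B9-H9 has covered 15% of the way to its product bond order. On average the two forming and breaking bonds stand at 13% of their change in bond order. On the look of the saddle point, the blind forecast that the transition state would be early holds: the transition state is early.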